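`O=[N+]([O-])c1cccc([N:5]=[N+:4]=[N-:3])c1.C/[CH:8]=[CH:9]\C=O`

Five reacting atoms make up the ring at the saddle point of this step, N3, N4 and N5 from one molecule and C8 and C9 from the other: `O=[N+]([O-])c1cccc([N:5]=[N+:4]=[N-:3])c1.C/[CH:8]=[CH:9]\C=O>>C[C@H:8]1[N:3]=[N:4][N:5](c2cccc([N+](=O)[O-])c2)[C@H:9]1C=O`. As drawn, from left to right, this step is a 1,3-dipolar cycloaddition of an azide to an alkene.

What does the drawing say about the atoms of that ring? N5 carries the benzene ring with the nitro group, and N3 stands at the open end of the nitrogen chain. C9 carries the carbonyl group, and C8 carries the methyl group.

Which bonds must change? Reading across the arrow, two new bonds form, N5-C9 and N3-C8, and these join the two molecules. C9-C8 drops to a single bond. N5-N4 drops to a single bond as well. In the drawn product, the double bond of the nitrogen chain stands between N3 and N4.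

Where do the structures come from? The saddle point and the minima on both sides were optimised at B3LYP-D3(BJ)/def2-SVP in the gas phase. At the saddle point the carbonyl group on C9 is s-trans, with its oxygen on the side of its bond to C9 away from the double bond C9-C8.

How high is the barrier on these structures, and what reaction energy goes with it? Here the level is B3LYP-D3(BJ)/def2-SVP in the gas phase, energies are told in electronic energy and a barrier is measured from the separated molecules, save where something else is named. The climb to the saddle point comes to a barrier of 13.4 kcal/mol at B3LYP-D3(BJ)/def2-SVP in the gas phase, in electronic energy, above the separated molecules. Across the whole step, the calculation gives a -24.2 kcal/mol reaction energy at B3LYP-D3(BJ)/def2-SVP in the gas phase, in electronic energy, between the separate, relaxed molecules of the two sides.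

How far do these numbers differ at other levels on the same structures? The functional comes up for inspection here, and the dispersion term with it. What stands at B3LYP/def2-SVP? A single-point calculation gives a barrier of 20.9 kcal/mol at B3LYP/def2-SVP//B3LYP-D3(BJ)/def2-SVP in the gas phase, in electronic energy, above the separated molecules. For the two ends of the step, there is a -16.4 kcal/mol reaction energy at B3LYP/def2-SVP//B3LYP-D3(BJ)/def2-SVP in the gas phase, in electronic energy, between the separate, relaxed molecules of the two sides. At B3LYP-D3(BJ)/def2-SVP, in electronic energy, the D3(BJ) dispersion term lowers the barrier, counted from the separated molecules, by 7.5 kcal/mol.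

What about another functional on the same basis set? The single point at PBE0-D3(BJ)/def2-SVP yields a barrier of 12.9 kcal/mol at PBE0-D3(BJ)/def2-SVP//B3LYP-D3(BJ)/def2-SVP in the gas phase, in electronic energy, above the separated molecules. The two ends of the step stand apart by a -31.9 kcal/mol reaction energy at PBE0-D3(BJ)/def2-SVP//B3LYP-D3(BJ)/def2-SVP in the gas phase, in electronic energy, between the separate, relaxed molecules of the two sides. Going from B3LYP-D3(BJ)/def2-SVP to PBE0-D3(BJ)/def2-SVP//B3LYP-D3(BJ)/def2-SVP, in electronic energy in the gas phase, moves the barrier, counted from the separated molecules, by 0.5 kcal/mol: the two values count as about the same.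

One question remains: what happens when the basis set changes and the functional of the starting level stays? The single point at B3LYP-D3(BJ)/6-31G(d) comes to a barrier of 11.5 kcal/mol at B3LYP-D3(BJ)/6-31G(d)//B3LYP-D3(BJ)/def2-SVP in the gas phase, in electronic energy, above the separated molecules. The two ends of the step stand apart by a -25.8 kcal/mol reaction energy at B3LYP-D3(BJ)/6-31G(d)//B3LYP-D3(BJ)/def2-SVP in the gas phase, in electronic energy, between the separate, relaxed molecules of the two sides. Going from B3LYP-D3(BJ)/def2-SVP to B3LYP-D3(BJ)/6-31G(d)//B3LYP-D3(BJ)/def2-SVP, in electronic energy in the gas phase, lowers the barrier, counted from the separated molecules, by 1.9 kcal/mol.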